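`COC(=O)C[C:6]#[N+:4][S-:7].c1coc([CH:9]=[CH2:1])n1`

In all four reactions the same alkene meets a different partner. The alkene is the vinyl group of `[CH2:1]=[CH:9]c1ncco1`. Its inner carbon C9 carries the oxazole ring, attached through the ring carbon that lies between oxygen and nitrogen, and its outer carbon C1 is a bare methylene end. The partner is a nitrile sulfide, a chain of C6, N4 and S7, drawn with a formal positive charge on N4 and a formal negative charge on S7, as in `COC(=O)C[C:6]#[N+:4][S-:7]`. The group that varies sits directly on C6, one of the two atoms of the chain that bond to the alkene.

Two bonds form in every member, C6-C9 and S7-C1, and C9-C1 drops to a single bond. C6-N4 is drawn as a triple bond in the reactant and as a double bond in the product. The product is drawn with a five-membered ring that holds one nitrogen and one sulfur. For the (methoxycarbonyl)methyl member the whole change is `COC(=O)C[C:6]#[N+:4][S-:7].c1coc([CH:9]=[CH2:1])n1>>COC(=O)C[C:6]1=[N:4][S:7][CH2:1][C@H:9]1c1ncco1`.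

As drawn, the members fall into two pairs. In the propyl and (methoxycarbonyl)methyl members C6 is bonded to a saturated carbon, and in the second of these a methylene separates the ester group from C6. In the 2-fluorophenyl and 4-chlorophenyl members C6 is bonded directly to a benzene ring. The fluorine stands on the ring carbon next to that attachment, and the chlorine stands on the ring carbon opposite it.

The forecaster reasoned that the barrier would depend on how well the dipole donates into the alkene. It expected that propyl would leave the dipole reactive. The forecaster argued that the ester group would pull electron density out of the dipole and make it a poorer donor. The forecaster reasoned that both aryl rings would stabilise the dipole by conjugation, and that part of this stabilisation would be lost on the way to the transition state. Both aryl members should therefore lie above the two saturated ones. The forecaster thought that the ortho fluorine would twist its ring and weaken the conjugation (a mistake, since the nitrile sulfide is linear and the ring cannot twist out of conjugation with it), whereas the 4-chlorophenyl ring should stay coplanar and be deactivated further by the chlorine. Its expected sequence would run from propyl through (methoxycarbonyl)methyl and 2-fluorophenyl to 4-chlorophenyl.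

Now to the calculation. What follows is electronic energy at ωB97M-V/def2-TZVP on geometries from B3LYP-D3(BJ)/def2-SVP in the gas phase wherever nothing else is named, with each barrier counted from the separated molecules. The blind forecast that the barriers would rise in the order the propyl member, the (methoxycarbonyl)methyl member, the 2-fluorophenyl member and the 4-chlorophenyl member does not hold: in rising order of the barrier in electronic energy above the separated molecules at ωB97M-V/def2-TZVP//B3LYP-D3(BJ)/def2-SVP in the gas phase: the (methoxycarbonyl)methyl member, 2.6 kcal/mol; the propyl member, 4.4 kcal/mol; the 2-fluorophenyl member, 5.9 kcal/mol, and the 4-chlorophenyl member, 6.3 kcal/mol, about the same. The four barriers cover a range of 3.7 kcal/mol between the lowest and the highest value of the barrier in electronic energy above the separated molecules at ωB97M-V/def2-TZVP//B3LYP-D3(BJ)/def2-SVP in the gas phase in the series.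

Ring closure has its own energy change. For the first member in hand the calculation assigns a reaction energy for the (methoxycarbonyl)methyl member of -53.1 kcal/mol in electronic energy between the separate, relaxed molecules of the two sides at ωB97M-V/def2-TZVP//B3LYP-D3(BJ)/def2-SVP in the gas phase. Beside it stands a reaction energy for the 2-fluorophenyl member of -49.0 kcal/mol in electronic energy between the separate, relaxed molecules of the two sides at ωB97M-V/def2-TZVP//B3LYP-D3(BJ)/def2-SVP in the gas phase. Then comes a reaction energy for the propyl member of -48.2 kcal/mol in electronic energy between the separate, relaxed molecules of the two sides at ωB97M-V/def2-TZVP//B3LYP-D3(BJ)/def2-SVP in the gas phase. The fourth value is a reaction energy for the 4-chlorophenyl member of -49.9 kcal/mol in electronic energy between the separate, relaxed molecules of the two sides at ωB97M-V/def2-TZVP//B3LYP-D3(BJ)/def2-SVP in the gas phase.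

Geometry and charge at the saddle point come next, and charges are IAO charges and bond orders are Wiberg bond orders in the IAO basis, at B3LYP-D3(BJ)/def2-SVP. As for the position on the path, the transition state is early in all four members. The two pairs drawn above have these distances in the optimised structures: C6-C9 at 2.27 Å and S7-C1 at 2.57 Å at the transition state of the (methoxycarbonyl)methyl member, and C6-C9 at 2.28 Å and S7-C1 at 2.55 Å at the transition state of the propyl member. The aryl pair shows C6-C9 at 2.29 Å and S7-C1 at 2.54 Å at the transition state of the 2-fluorophenyl member, and C6-C9 at 2.31 Å and S7-C1 at 2.54 Å at the transition state of the 4-chlorophenyl member.

The next quantity sits on S7, the atom that takes up the bond to C1. In rising order of the charge on S7 at the transition state: the propyl member, 0.05 e, and the (methoxycarbonyl)methyl member, 0.06 e, about the same; the 2-fluorophenyl member, 0.09 e, and the 4-chlorophenyl member, 0.09 e, about the same. Does the charge on S7 go along with the barrier here?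

Among the four members, in every pair that differs in both, the lower barrier in electronic energy above the separated molecules at ωB97M-V/def2-TZVP//B3LYP-D3(BJ)/def2-SVP in the gas phase goes with the less positive charge on S7 at the transition state; in one further pair the barrier differs though that charge does not.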